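`Clc1cccc([C@H:5]2[CH2:1][C@H:6]3[CH:10]=[CH:7][C@@H:2]2[CH:3]=[CH:8]3)c1`

I start with the drawn structures. C5 carries a chlorophenyl group and one hydrogen. C1, its neighbour, is a bare methylene. C5 is bonded to the bridgehead C2, and C1 is bonded to the other bridgehead, C6. Two alkene bridges link those bridgeheads, one through C10 and C7, the other through C3 and C8. Each bridgehead bears one hydrogen. The chlorine stands on the aryl ring, outside the set of reacting atoms.

The whole step as drawn is `Clc1cccc([C@H:5]2[CH2:1][C@H:6]3[CH:10]=[CH:7][C@@H:2]2[CH:3]=[CH:8]3)c1>>Clc1cccc([CH:5]=[CH2:1])c1.[cH:6]1[cH:10][cH:7][cH:2][cH:3][cH:8]1`.

The step drawn here, read from left to right, is a retro-Diels-Alder loss of an alkene from a bicyclooctadiene to an arene.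

Now I count the changes. C6-C1 breaks. C2-C5 breaks. C5-C1 rises to a double bond. C6, C10, C7, C2, C3 and C8 end up in the benzene ring of the second product.

The saddle point of this step and the minima on both sides were optimised at B3LYP-D3(BJ)/def2-SVP. I also have two single-point levels on those geometries, M06-2X/6-311+G(d,p) and ωB97X-D/6-311+G(d,p). That leaves me three questions. What does each single-point level do to the barrier? How high is the barrier at each level? What energy does the whole step carry at each level?

The level is B3LYP-D3(BJ)/def2-SVP in the gas phase and the energies are given in electronic energy, unless something else is named; a barrier is counted from the reactant at its lowest located minimum.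

I take the shifts in turn, starting with the first single-point level. Set against B3LYP-D3(BJ)/def2-SVP, M06-2X/6-311+G(d,p)//B3LYP-D3(BJ)/def2-SVP raises the barrier, counted from the reactant at its lowest located minimum, by 5.0 kcal/mol, both in electronic energy in the gas phase. I move on to the second single-point level. Set against B3LYP-D3(BJ)/def2-SVP, ωB97X-D/6-311+G(d,p)//B3LYP-D3(BJ)/def2-SVP raises the barrier, counted from the reactant at its lowest located minimum, by 7.9 kcal/mol, both in electronic energy in the gas phase.

With both shifts written down, I turn to the barriers themselves. On the geometries optimised at B3LYP-D3(BJ)/def2-SVP, the saddle point's and those of the minima on both sides, the barrier in electronic energy above the reactant at its lowest located minimum in the gas phase comes to 23.6 kcal/mol at B3LYP-D3(BJ)/def2-SVP, 28.5 kcal/mol at M06-2X/6-311+G(d,p) and 31.5 kcal/mol at ωB97X-D/6-311+G(d,p).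

One question remains: what separates the reactant from the two products once they stand apart? I begin with the level of the geometries, where the calculation arrives at a reaction energy in electronic energy between the separate, relaxed molecules of the two sides at B3LYP-D3(BJ)/def2-SVP in the gas phase that comes to -8.4 kcal/mol. Next in my list comes a reaction energy in electronic energy between the separate, relaxed molecules of the two sides at M06-2X/6-311+G(d,p)//B3LYP-D3(BJ)/def2-SVP in the gas phase that comes to -4.0 kcal/mol. I close the list with a reaction energy in electronic energy between the separate, relaxed molecules of the two sides at ωB97X-D/6-311+G(d,p)//B3LYP-D3(BJ)/def2-SVP in the gas phase that comes to -3.5 kcal/mol.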